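`Cc1ccc(/[N:7]=[CH:6]/[CH:2]=[N+:4]=[N-:5])cc1`

Student: What changes between the two sides of this step, and what margin do I keep on a further step like it?

Tutor: Start with the groups at the reacting atoms. N7 carries a para-methylphenyl ring, C6 and C2 each carry one hydrogen, and N5 is the bare end of the chain. The step as drawn is `Cc1ccc(/[N:7]=[CH:6]/[CH:2]=[N+:4]=[N-:5])cc1>>Cc1ccc(-[n:7]2[cH:6][cH:2][n:4][n:5]2)cc1`. As drawn, from left to right, this step is a ring closure of an alpha-diazoimine to a 1,2,3-triazole. On the left stands an open chain: N7 is doubly bonded to C6, C6 is singly bonded to C2, C2 is doubly bonded to N4, and N4 is doubly bonded to N5. N4 bears a formal positive charge and N5 a formal negative charge. On the right stands a neutral triazole. Its ring has five atoms, three of them nitrogen and two of them carbon. The new bond on the product side is N7-N5, which closes the ring. No bond breaks as drawn. N7 now has three bonded neighbours: the carbon of the para-methylphenyl ring, C6 and N5. In the ring written with alternating bonds, N7-C6 and C2-N4 drop to single bonds and C6-C2 rises to a double bond.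

Electronic energies in the gas phase are used throughout; only the level of the energy changes: the geometries are those of B3LYP-D3(BJ)/def2-SVP; a reaction energy is the difference between the minima at the two ends of the path. At M06-2X/def2-TZVP this step's reaction energy is -21.4 kcal/mol; at ωB97M-V/def2-TZVP it is -23.7 kcal/mol: a shift of -2.3 kcal/mol. For this class (38 counted steps), the median shift is -2.5 kcal/mol and eight of ten fall between -2.6 kcal/mol and -2.3 kcal/mol; this step, one of those counted, lies at the upper end of that span. On a further step of the class, the class's rule gives its reaction energy at ωB97M-V/def2-TZVP as the one at M06-2X/def2-TZVP less 2.5 kcal/mol; the margin is 0.2 kcal/mol (how far the span above reaches from its median); what the margin covers is the shift's spread among the counted steps, not the error of either level. This step by the rule: -21.4 kcal/mol less 2.5 kcal/mol comes to -23.9 kcal/mol; the calculation at ωB97M-V/def2-TZVP has -23.7 kcal/mol; 0.2 kcal/mol apart, inside the margin.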